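The nitrone `c1ccc([N+:6](=[CH2:7])[O-:9])cc1` has a phenyl group on N6, O9 as its formally negative end and an unsubstituted methylene end at C7. In the partner `C=CC[CH:2]=[CH2:3]`, C2 bears an allyl group and C3 is a methylene end. Drawn in full, the step is `c1ccc([N+:6](=[CH2:7])[O-:9])cc1.C=CC[CH:2]=[CH2:3]>>C=CC[C@H:2]1[CH2:7][N:6](c2ccccc2)[O:9][CH2:3]1`. As drawn, from left to right, this step is a 1,3-dipolar cycloaddition of a nitrone to an alkene. Two bonds form, C7-C2 and O9-C3. C7-N6 drops to a single bond, and C2-C3 drops to a single bond. The product `C=CC[C@@H]1CON(c2ccccc2)C1` holds a five-membered ring. In the exo transition state, with allyl as the reference group, the reacting atoms form a ring of five atoms.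

From the structures one would expect the allyl group to act as a simple alkyl substituent. Its remote double bond should neither activate nor deactivate the reacting alkene. The forecaster thought that conjugation with the phenyl group should stabilise the nitrone and raise the cost of the transition state. With no substituent on C7, the approach should be relatively unhindered. The forecaster argued that turning two pi bonds into two sigma bonds should release energy. That gain should be tempered by the weak nitrogen-oxygen bond kept in the ring and by the lost nitrone conjugation.

The setting, unless another is named: electronic energy, ωB97M-V/def2-TZVP//B3LYP-D3(BJ)/def2-SVP, the gas phase, with a barrier measured from the separated molecules. The calculation gives a barrier of 10.6 kcal/mol above the separated molecules, in electronic energy at ωB97M-V/def2-TZVP//B3LYP-D3(BJ)/def2-SVP in the gas phase. The blind forecast of 15.5 kcal/mol for the barrier in electronic energy above the separated molecules at ωB97M-V/def2-TZVP//B3LYP-D3(BJ)/def2-SVP in the gas phase proved 4.9 kcal/mol too high.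

The next kind of energy adds the vibrational zero point, which brings a barrier of 12.0 kcal/mol above the separated molecules, in electronic energy with zero-point energy at ωB97M-V/def2-TZVP//B3LYP-D3(BJ)/def2-SVP in the gas phase. Enthalpy comes to a barrier of 11.4 kcal/mol above the separated molecules, in enthalpy at ωB97M-V/def2-TZVP//B3LYP-D3(BJ)/def2-SVP in the gas phase. The step to free energy yields a barrier of 24.5 kcal/mol above the separated molecules, in free energy (harmonic, 1 atm) at ωB97M-V/def2-TZVP//B3LYP-D3(BJ)/def2-SVP in the gas phase. Treating the low modes after Grimme yields a barrier of 25.3 kcal/mol above the separated molecules, in free energy (low modes after Grimme, 1 atm) at ωB97M-V/def2-TZVP//B3LYP-D3(BJ)/def2-SVP in the gas phase. A standard state is the reference concentration of each dissolved species to which a free energy refers. The molar standard state gives a barrier of 22.6 kcal/mol above the separated molecules, in free energy (harmonic, 1 M) at ωB97M-V/def2-TZVP//B3LYP-D3(BJ)/def2-SVP in the gas phase. With the Grimme treatment it gives a barrier of 23.4 kcal/mol above the separated molecules, in free energy (low modes after Grimme, 1 M) at ωB97M-V/def2-TZVP//B3LYP-D3(BJ)/def2-SVP in the gas phase.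

The count can also start elsewhere, at the minimum that the two partners form at the reactant end of the path. The climb from there comes out as a barrier of 13.8 kcal/mol above the complex of the two partners, in electronic energy at ωB97M-V/def2-TZVP//B3LYP-D3(BJ)/def2-SVP in the gas phase. Its free-energy counterpart is a barrier of 18.1 kcal/mol above the complex of the two partners, in free energy (harmonic, 1 atm) at ωB97M-V/def2-TZVP//B3LYP-D3(BJ)/def2-SVP in the gas phase.

The path ends with a -35.7 kcal/mol reaction energy between the minima at the two ends of the path, in electronic energy at ωB97M-V/def2-TZVP//B3LYP-D3(BJ)/def2-SVP in the gas phase. The same two minima give a -31.8 kcal/mol reaction energy between the minima at the two ends of the path, in electronic energy at B3LYP-D3(BJ)/def2-SVP in the gas phase. The relaxed molecules give a -40.0 kcal/mol reaction energy between the separate, relaxed molecules of the two sides, in electronic energy at ωB97M-V/def2-TZVP//B3LYP-D3(BJ)/def2-SVP in the gas phase. The blind forecast of -30.0 kcal/mol for the reaction energy in electronic energy between the separate, relaxed molecules of the two sides at ωB97M-V/def2-TZVP//B3LYP-D3(BJ)/def2-SVP in the gas phase proved 10.0 kcal/mol too high.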